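`C=CC[N:8]=[N+:1]=[N-:6].CS(=O)(=O)/[CH:3]=[CH:5]/C`

Start from the drawing. The azide chain runs N8, N1, N6: the end atom N8 carries the allyl group and the other end atom is N6. In the other molecule, C3 carries the methylsulfonyl group and C5 carries the methyl group, and these two carbons share the double bond. Written out: `C=CC[N:8]=[N+:1]=[N-:6].CS(=O)(=O)/[CH:3]=[CH:5]/C>>C=CC[N:8]1[N:1]=[N:6][C@@H:3](S(C)(=O)=O)[C@@H:5]1C`. Reading across, N8-C5 forms and N6-C3 forms, and C5-C3 and N8-N1 each drop to a single bond. The product holds a five-membered ring, and the double bond of the allyl group is drawn on both sides. As drawn, from left to right, this step is a 1,3-dipolar cycloaddition of an azide to an alkene.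

The saddle point of this step and the minima on both sides were optimised at B3LYP-D3(BJ)/def2-SVP, and every other level here is a single point on those geometries. Open questions: how high is the barrier on these structures, what does each level give, and how far apart do the numbers lie? The level is B3LYP-D3(BJ)/def2-SVP in the gas phase, the energies are given in electronic energy and a barrier is counted from the separated molecules, unless something else is named.

For the geometry's own level, the calculation gives a barrier that comes to 7.2 kcal/mol above the separated molecules, in electronic energy at B3LYP-D3(BJ)/def2-SVP in the gas phase. Taking the levels one after another, the first single point brings a barrier that comes to 8.4 kcal/mol above the separated molecules, in electronic energy at B3LYP-D3(BJ)/6-31G(d)//B3LYP-D3(BJ)/def2-SVP in the gas phase. Then comes a barrier that comes to 14.1 kcal/mol above the separated molecules, in electronic energy at M06-2X/6-311+G(d,p)//B3LYP-D3(BJ)/def2-SVP in the gas phase. Its partner with the other basis set comes out as a barrier that comes to 18.6 kcal/mol above the separated molecules, in electronic energy at M06-2X/def2-TZVP//B3LYP-D3(BJ)/def2-SVP in the gas phase. Next stands a barrier that comes to 13.6 kcal/mol above the separated molecules, in electronic energy at PBE0-D3(BJ)/def2-TZVP//B3LYP-D3(BJ)/def2-SVP in the gas phase. The last single point yields a barrier that comes to 14.8 kcal/mol above the separated molecules, in electronic energy at ωB97X-D/6-311+G(d,p)//B3LYP-D3(BJ)/def2-SVP in the gas phase.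

Now the other end of the path, the reaction energies, in the same order. The geometry's own level yields a reaction energy that comes to -35.0 kcal/mol between the separate, relaxed molecules of the two sides, in electronic energy at B3LYP-D3(BJ)/def2-SVP in the gas phase. The first single point brings a reaction energy that comes to -33.6 kcal/mol between the separate, relaxed molecules of the two sides, in electronic energy at B3LYP-D3(BJ)/6-31G(d)//B3LYP-D3(BJ)/def2-SVP in the gas phase. Then comes a reaction energy that comes to -35.6 kcal/mol between the separate, relaxed molecules of the two sides, in electronic energy at M06-2X/6-311+G(d,p)//B3LYP-D3(BJ)/def2-SVP in the gas phase, and its partner with the other basis set gives a reaction energy that comes to -29.9 kcal/mol between the separate, relaxed molecules of the two sides, in electronic energy at M06-2X/def2-TZVP//B3LYP-D3(BJ)/def2-SVP in the gas phase. Next stands a reaction energy that comes to -33.4 kcal/mol between the separate, relaxed molecules of the two sides, in electronic energy at PBE0-D3(BJ)/def2-TZVP//B3LYP-D3(BJ)/def2-SVP in the gas phase. The last single point yields a reaction energy that comes to -35.6 kcal/mol between the separate, relaxed molecules of the two sides, in electronic energy at ωB97X-D/6-311+G(d,p)//B3LYP-D3(BJ)/def2-SVP in the gas phase.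

Back to the saddle point, with each single point now set against the geometry's own level, in the order used above. To begin, set against B3LYP-D3(BJ)/def2-SVP, B3LYP-D3(BJ)/6-31G(d)//B3LYP-D3(BJ)/def2-SVP raises the barrier, counted from the separated molecules, by 1.2 kcal/mol; both barriers are in electronic energy in the gas phase. Next, set against B3LYP-D3(BJ)/def2-SVP, M06-2X/6-311+G(d,p)//B3LYP-D3(BJ)/def2-SVP raises the barrier, counted from the separated molecules, by 6.9 kcal/mol; both barriers are in electronic energy in the gas phase. With the other basis set, set against B3LYP-D3(BJ)/def2-SVP, M06-2X/def2-TZVP//B3LYP-D3(BJ)/def2-SVP raises the barrier, counted from the separated molecules, by 11.4 kcal/mol; both barriers are in electronic energy in the gas phase. Then, set against B3LYP-D3(BJ)/def2-SVP, PBE0-D3(BJ)/def2-TZVP//B3LYP-D3(BJ)/def2-SVP raises the barrier, counted from the separated molecules, by 6.4 kcal/mol; both barriers are in electronic energy in the gas phase. Finally, set against B3LYP-D3(BJ)/def2-SVP, ωB97X-D/6-311+G(d,p)//B3LYP-D3(BJ)/def2-SVP raises the barrier, counted from the separated molecules, by 7.6 kcal/mol; both barriers are in electronic energy in the gas phase.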